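Look at the drawing with me: `N#Cc1cccc([C:9]#[N+:5][N-:10][C:8]2=[C:6]([CH3:4])CCC2)c1>>N#Cc1cccc(/[CH:9]=[N:5]/[N:10]=[C:8]2/CCC[C:6]2=[CH2:4])c1`. What sits on the reacting atoms on the left? C9 carries a benzene ring, and that ring has a cyano group meta to C9. C4 is the carbon of a methyl group on C6, and H4 is one of its three hydrogens.

The step drawn here, read from left to right, is a [1,6] shift of hydrogen from a methyl group, cis to the dipole on the far carbon of the vinyl group, to the nitrile carbon of an N-vinyl nitrile imine, giving an azine. This shift is one of two rival steps of this nitrile imine, and this calculation does not show it to beat the other, ring closure to a 4H-pyrazole.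

What else can you read off the left side? A triple bond joins C9 to N5, which bears a formal plus charge. N5 is bonded to N10, which bears a formal minus charge, and N10 is bonded to C8. C8 has a double bond to C6 and a single bond to a methylene group of the ring. The ring in this molecule has five carbon atoms, three of them in methylene groups.

Now turn to the right side. You have a molecule with no formal charges on N5 or N10. Which bonds are new, and which are gone? H4-C9 forms and H4-C4 breaks: H4 passes from C4 to C9, and C9 now carries the former H4 beside the benzene ring. What becomes of C4? C4-C6 rises to a double bond, and C4 is a methylene end on the ring. At the next pair of atoms, C6-C8 drops to a single bond. C8-N10 rises to a double bond. And N5-C9, triple on the left, is drawn double on the right.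

Electronic energies in the gas phase are used throughout; each reaction energy is taken between the reactant and the product, each at its lowest located minimum; both levels are run on one set of geometries, from B3LYP-D3(BJ)/def2-SVP. This step's reaction energy reads -21.9 kcal/mol at B3LYP-D3(BJ)/def2-SVP and -23.3 kcal/mol at B3LYP-D3(BJ)/def2-TZVP; the shift is -1.4 kcal/mol. Within the class, over 99 counted steps, the same change of level shifts the reaction energy by -1.4 kcal/mol in the median, by -1.9 kcal/mol to -0.7 kcal/mol in eight of ten; this step, one of those counted, lies inside that span. As to a further step of the class, the class's rule gives that step's reaction energy at B3LYP-D3(BJ)/def2-TZVP as the one at B3LYP-D3(BJ)/def2-SVP less 1.4 kcal/mol, give or take 0.7 kcal/mol, as far as that span reaches from the median; that margin is on the change of level alone. On this step -21.9 kcal/mol less 1.4 kcal/mol gives -23.3 kcal/mol, which is the value computed at B3LYP-D3(BJ)/def2-TZVP to the tenth; taken over unchanged, the value at B3LYP-D3(BJ)/def2-SVP would lie 1.4 kcal/mol from the one at B3LYP-D3(BJ)/def2-TZVP.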